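`[CH4:2].[H]/N=C\[N:9]=[C:8]=C`

Four atoms make up the ring at the saddle point, C2, H2, N9 and C8, in this step: `[CH4:2].[H]/N=C\[N:9]=[C:8]=C>>[H]/N=C\[NH:9][C:8](=C)[CH3:2]`. The steps of one class all share one pattern of changing bonds between the same elements; in this step a carbon-carbon bond forms, a hydrogen-nitrogen bond forms, a carbon-hydrogen bond breaks and a carbon-nitrogen double bond becomes a single bond; the members are steps that start from two molecules, taken from a public data set and computed anew. For the class it counts which bonds change and which of them share an atom, nothing else in the molecules; no member has more than 10 non-hydrogen atoms.

Note to self on the left side. One molecule is methane: C2 carries four hydrogens, and H2 is the one that matters here. The other is an open chain of five non-hydrogen atoms. Start at its imine end: a nitrogen with its own hydrogen, double-bonded to a carbon that bears one hydrogen. That carbon has a single bond to N9. N9 carries no hydrogen and has a double bond to C8. C8 carries no hydrogen either; it is the middle atom of a cumulated unit, with a double bond to N9 on one side and a double bond to a methylene end on the other. Both molecules are neutral, with no formal charge anywhere in the drawing.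

Now the changes by label: C2-H2 breaks, C2-C8 forms, N9-H2 forms, and N9-C8 drops to a single bond. Methane ends up split across the N9 and C8 pair. In the product, C2 is a methyl group on C8, and N9 is an amine nitrogen bearing the former H2, C8 and the imine carbon.

Measured from the separated molecules, the two barriers share one level, B3LYP-D3(BJ)/def2-SVP, which also gave geometries and harmonic frequencies; each gas counts as ideal, 1 atm, 298.15 K; in this class two molecules meet at the saddle point. From electronic to Gibbs free energy a barrier adds three changes: zero-point energy, thermal enthalpy, and entropy times minus the temperature. This step's barrier: 72.4 kcal/mol in electronic energy, 80.7 kcal/mol in free energy; the correction is +8.3 kcal/mol. Taken alone the entropy term amounts to +10.5 kcal/mol; joining two freely moving molecules into one unit at the saddle point trades translation and rotation for vibration. Among 75 steps of this class the correction runs from +7.4 kcal/mol to +11.2 kcal/mol in four cases of five, with +9.0 kcal/mol as its median; the step told here lies inside that range. An estimate for a further step of the class: its electronic barrier and 9.0 kcal/mol on top, give or take 2.2 kcal/mol; at least four counted steps in five bear that out. Checked on this step itself: 81.4 kcal/mol from the rule, 80.7 kcal/mol from the calculation, a distance of 0.7 kcal/mol, inside the margin.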